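`[H]/N=C1/NC(=O)[C@H]([CH2:4][C:1]([NH:5][c:2]2sc(C)cc2C(=O)OCC)=[O:6])S1`

We put our finger on C1-N5, the bond from the side-chain carbonyl carbon to the nitrogen that carries the thiophene ring.

`[H]/N=C1/NC(=O)[C@H]([CH2:4][C:1]([NH:5][c:2]2sc(C)cc2C(=O)OCC)=[O:6])S1`

The step is a rotation around the bond from carbon to nitrogen in an N-aryl amide. On the board, C1 keeps O6 and the methylene C4 as it turns, and N5 keeps H5 and the ring carbon C2. The side of O6 is held by H5 at the outset and by C2 at the finish. We mark the ethyl ester on the ring carbon next to C2, the sulfur on the other side of C2, and the thiazolidinone ring with its imine at the far end of the methylene. OrbMol v2 (a neural network potential) provided both energies and geometries. Before we look at its output, we tell the forecast that saw only the drawing and the motion.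

The forecaster read the outset as the less favoured cis-type amide, with the thienyl carbon C2 next to the side-chain methylene, and took the finish for the usual secondary amide geometry, which made the step clearly downhill. It counted further gains at the finish, where the ring could lie flat with the amide, H5 could form a hydrogen bond to the ester carbonyl, and O6 could sit against the ring sulfur in a favourable contact. It judged that keeping that hydrogen bond at the outset would press the ring against the methylene, so the ring probably twisted and gained less. It placed the barrier well below that of an ordinary alkyl amide, because the lone pair on N5 was already shared with the electron-poor thiophene and the amide double-bond character was weaker. It added that at the top N5 could give its lone pair to the ring and perhaps keep some of the hydrogen bond, and that beginning from the higher-energy form shortened the climb. It also pictured amide resonance lost at the top, with C1-N5 stretched towards a single bond between a carbonyl carbon and a nitrogen.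

Now we turn to the calculation. Gas-phase electronic energy is meant, counted from the starting form, unless said otherwise. We find a barrier of 9.8 kcal/mol in electronic energy. The path started from a single starting conformer. The guess for the barrier in electronic energy, 13.0 kcal/mol, ended up 3.2 kcal/mol too high. With thermal terms added, we write down a barrier of 9.7 kcal/mol in free energy at 298 K, low modes treated after Grimme. On the board we also put 18.6 kcal/mol in electronic energy for the reverse step. The step ends 8.8 kcal/mol below its start in electronic energy. The free energy of the step at 298 K comes to -8.4 kcal/mol. On the end minus the start in electronic energy the forecaster offered -7.0 kcal/mol, which is 1.8 kcal/mol too high.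

Next we follow the atoms around the bond. C1-N5 goes from 1.38 Å at the outset to 1.44 Å at the top and to 1.36 Å at the finish. The guess of 1.44 Å for the axis at the transition state met the computed value. The torsion angle O6-C1-N5-H5 goes from about 15° through 70° at the top to about 180°. The dihedral angle O6-C1-N5-C2 passes from about -170° at the outset to -68° at the top and to about 0° at the finish. At the top H5 and C2 straddle the carbonyl plane and lean toward O6. C1-O6 goes from 1.21 Å at the outset to 1.20 Å at the top and to 1.22 Å at the finish. C1-C4 runs from 1.51 Å through 1.50 Å at the top to 1.51 Å. The potential approximates ωB97M-V with def2-TZVPD. The angle sum at N5 is 360° at the outset, about 345° at the top and 360° at the finish. Only one of the two ways over the top was calculated.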